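`O=c1o[c:8](C(F)(F)F)[cH:4][cH:5][cH:7]1.CO[C:3]#[CH:6]`

What happens to the barrier when I swap the group on C3 of the small partner?

A good question, and I will sharpen it a little: when that group is methoxy, trifluoromethyl, methyl or methylthio, how widely do the barriers spread, and what else changes from member to member beside them? We begin with a drawing, not with numbers, and the methoxy member can serve as our model: `O=c1o[c:8](C(F)(F)F)[cH:4][cH:5][cH:7]1.CO[C:3]#[CH:6]>>CO[C:3]1=[CH:6][C@@H:7]2C(=O)O[C@@:8]1(C(F)(F)F)[CH:4]=[CH:5]2`.

Read it slowly, one molecule at a time. The ring partner is `O=c1[cH:7][cH:5][cH:4][c:8](C(F)(F)F)o1`, and its ring has six atoms. Going round, you meet the carbonyl carbon, the ring oxygen, C8, C4, C5 and C7. C8 stands next to the ring oxygen and bears a trifluoromethyl group, while C7 stands next to the carbonyl carbon. The small partner has a triple bond between C3 and C6, with a hydrogen on C6. Now look at the right-hand side of the drawing. Two bonds form, C7-C6 and C8-C3, and the drawing shows no link between two atoms lost. In the product, C7 and C8 are bridgeheads joined by three bridges: the carbonyl carbon with the ring oxygen, then C5 and C4 with a double bond between them, then C6 and C3 with a double bond between them. All four members share this plan.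

What differs is the small partner alone: `[CH:6]#[C:3]OC`, `[CH:6]#[C:3]C(F)(F)F`, `[CH:6]#[C:3]C` and `[CH:6]#[C:3]SC`. The varying group sits directly on C3, one of the two carbons that take up a new bond, and C3 bonds to C8, the ring carbon with the trifluoromethyl group. As drawn, the members fall into two pairs. In the methoxy and methylthio members, C3 carries oxygen or sulfur, with a methyl group behind that atom. In the trifluoromethyl and methyl members, C3 carries carbon. The trifluoromethyl member therefore has such a group on each of C3 and C8.

Now we can ask how high the climb is, and for that we need a convention: the level is ωB97M-V/def2-TZVP//B3LYP-D3(BJ)/def2-SVP in the gas phase and the energies are given in electronic energy, unless something else is named; a barrier is counted from the separated molecules. Here are the four heights. In rising order of the barrier in electronic energy above the separated molecules at ωB97M-V/def2-TZVP//B3LYP-D3(BJ)/def2-SVP in the gas phase: the methoxy member, 22.2 kcal/mol, and the methylthio member, 22.4 kcal/mol, and the trifluoromethyl member, 23.0 kcal/mol, about the same; the methyl member, 24.5 kcal/mol. Between them, the four barriers cover a range of 2.3 kcal/mol between the lowest and the highest value of the barrier in electronic energy above the separated molecules at ωB97M-V/def2-TZVP//B3LYP-D3(BJ)/def2-SVP in the gas phase in the series. A second reckoning of the same saddle points covers a range of 1.8 kcal/mol between the lowest and the highest value of the barrier in electronic energy above the separated molecules at B3LYP-D3(BJ)/def2-SVP in the gas phase in the series.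

What else changes? We take one quantity at a time. What does the whole step come to, from the two partners to the bridged product? In rising order of the reaction energy in electronic energy between the separate, relaxed molecules of the two sides at ωB97M-V/def2-TZVP//B3LYP-D3(BJ)/def2-SVP in the gas phase: the methoxy member, -49.8 kcal/mol; the trifluoromethyl member, -43.3 kcal/mol; the methylthio member, -41.0 kcal/mol, and the methyl member, -40.1 kcal/mol, about the same.

Next comes the saddle point itself, and here one more convention is needed: bond orders are Wiberg bond orders in the IAO basis, at B3LYP-D3(BJ)/def2-SVP. The transition state is early in all four members. How long is C7-C6, the new bond at the carbon with the hydrogen? In rising order of the length of C7-C6 at the transition state: the methylthio member, 2.14 Å, and the methyl member, 2.15 Å, and the trifluoromethyl member, 2.17 Å, about the same; the methoxy member, 2.26 Å. And what about C8-C3, the new bond at the carbon with the varying group? For three of the members the calculation has C8-C3 at 2.35 Å at the transition state of the trifluoromethyl member, C8-C3 at 2.38 Å at the transition state of the methylthio member and C8-C3 at 2.34 Å at the transition state of the methyl member.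

The methoxy member deserves a sentence of its own. C7-C6 at the transition state of the methoxy member, 2.26 Å, and C8-C3, 2.25 Å, are about the same. Its bond orders can be read in the same way: C7-C6 stands at 31% of its change in bond order at the transition state of the methoxy member, and C8-C3 stands at 31% of its change in bond order. Put as a plain fact, at the transition state of the methoxy member, C7-C6 and C8-C3 are about equally far along.

How do the bond orders read in the remaining three? Take the pair with carbon on C3: C7-C6 stands at 35% of its change in bond order at the transition state of the trifluoromethyl member, and C8-C3 stands at 29% of its change in bond order. In the methyl partner, C7-C6 stands at 37% of its change in bond order at the transition state of the methyl member, and C8-C3 stands at 31% of its change in bond order. With sulfur on C3, C7-C6 stands at 37% of its change in bond order at the transition state of the methylthio member, and C8-C3 stands at 28% of its change in bond order.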